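What has to be made and broken to get from the left side to the right side of `CC[C:3]([CH+][C:9](Cl)=[CH2:5])=[CH2:6]>>CC[C:3]1=C[C+:9](Cl)[CH2:5][CH2:6]1`?

The bond to be made is C5-C6, and what gives way is the double-bond character of C5-C9 and C3-C6: each drops to a single bond. The step drawn here, read from left to right, is a 4 pi electrocyclic ring closure of a pentadienyl cation.

Now take the reactant atom by atom. It is an open chain of five carbons carrying a positive charge: C5, C9, an unlabelled methine carbon, C3 and C6, in that order. Reading along the chain from C5, the bonds run double, single, single, double. C5 and C6 are the two methylene ends, each with two hydrogens, and each is joined by a double bond to its neighbour: C5 to C9, and C6 to C3. The formal positive charge stands on the methine carbon in the middle of the chain, which bears one hydrogen and has a single bond to C3 and another to C9. C9 carries a chlorine atom and C3 carries an ethyl group, so one substituent stands on each side of the charged carbon. Beyond these two groups the chain holds hydrogen alone.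

The two methylene ends are the atoms that meet: C5 joins C6, so a ring closes. The product holds a new five-membered ring made of C3, the methine carbon, C9, C5 and C6. Its one double bond runs from C3 to the methine carbon, the formal positive charge now stands on C9 beside its chlorine, and C3 keeps its ethyl group.

Gas phase, electronic energies, barriers from the reactant at its lowest located minimum; the geometries come from B3LYP-D3(BJ)/def2-SVP. Between B3LYP/def2-SVP and B3LYP-D3(BJ)/def2-SVP this step's barrier moves by -0.2 kcal/mol: from 7.0 kcal/mol to 6.8 kcal/mol. Of its class 188 steps are computed alike: for them that move has a median of -1.3 kcal/mol, and eight of ten lie between -2.4 kcal/mol and -0.2 kcal/mol: this step lies at the upper edge of that span. For a next step of this class computed alike: add the class's median to the barrier at B3LYP/def2-SVP and allow for 1.1 kcal/mol: in eight of ten or more of these steps the sum lay that near the barrier at B3LYP-D3(BJ)/def2-SVP. For this step the sum is 5.7 kcal/mol and the barrier at B3LYP-D3(BJ)/def2-SVP 6.8 kcal/mol: 1.1 kcal/mol apart, within the allowance; taken as it is, the barrier at B3LYP/def2-SVP misses that at B3LYP-D3(BJ)/def2-SVP by 0.2 kcal/mol; this step is one of the 188 steps counted.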